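The bonds to make and to break in this step can be read from the labels of the drawing: `C[c:11]1[n:3][n:8][cH:10][n:4][n:7]1.FC(F)(F)[C:6]#[CH:9]>>C[C@:11]12[N:3]=[N:8][C@H:10]([N:4]=[N:7]1)[C:6](C(F)(F)F)=[CH:9]2`. The step drawn here, read from left to right, is a Diels-Alder reaction of an azine with an alkyne. Two bonds have to be made, C11-C9 and C10-C6, and nothing is cut outright. The azine is a six-membered ring of four nitrogens and two carbons. Of those carbons, C11 carries a methyl group and C10 a hydrogen. The other molecule is a terminal alkyne of three carbons. Its inner alkyne carbon, C6, carries a trifluoromethyl group, and its end carbon, C9, carries a hydrogen. As drawn, the methyl-bearing C11 joins the hydrogen-bearing C9, and the hydrogen-bearing C10 joins C6 with its trifluoromethyl group. In the old ring, C11-N3, C11-N7, N4-C10 and N8-C10 each drop to a single bond, while N3-N8 and N7-N4 each rise to a double bond. C9-C6, a triple bond in the alkyne, is a double bond in the product. That product is a cage of two bridgehead carbons, C11 and C10, joined by three two-atom bridges: N3-N8, N7-N4 and C9-C6. Each bridgehead carbon has four single bonds. Each reaction energy is taken between the separate, relaxed molecules of the two sides; the geometries come from B3LYP-D3(BJ)/def2-SVP and stay the same at both levels; all energies are electronic energies in the gas phase. From B3LYP/def2-SVP to B3LYP-D3(BJ)/def2-SVP this step's reaction energy goes from -39.0 kcal/mol to -46.8 kcal/mol, a shift of -7.8 kcal/mol. Within the class, over 182 counted steps, the median shift is -8.8 kcal/mol and eight of ten fall between -11.0 kcal/mol and -6.9 kcal/mol; among those counted, this step lies inside that span. For a further step of this class, the estimate of the reaction energy at B3LYP-D3(BJ)/def2-SVP is the value at B3LYP/def2-SVP less 8.8 kcal/mol, give or take 2.2 kcal/mol, as far as that span reaches from the median; the margin tells how well the one level can stand in for the other in this class, not how accurate either is. This step by the rule: -39.0 kcal/mol less 8.8 kcal/mol comes to -47.8 kcal/mol, against -46.8 kcal/mol at B3LYP-D3(BJ)/def2-SVP, a gap of 1.0 kcal/mol, inside the margin; taken over unchanged, the value at B3LYP/def2-SVP would lie 7.8 kcal/mol from the one at B3LYP-D3(BJ)/def2-SVP.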